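`COc1ccc([CH2:4][C:6][Cl:2])cc1`

The bond H4-C6 has to form and the bond H4-C4 has to break, so read them off the drawing: `COc1ccc([CH2:4][C:6][Cl:2])cc1>>COc1ccc(/[CH:4]=[CH:6]\[Cl:2])cc1`. In the reactant, C6 carries only C4 and Cl2, while C4 carries the methoxyphenyl ring and H4. H4 moves from C4 to C6, and C4-C6 rises to a double bond. The step drawn here, read from left to right, is a 1,2-shift of hydrogen in a singlet carbene.

How high is the climb for H4? And what do you mean by "the barrier" when one saddle point can be quoted as several numbers? Let us fix a convention first: barriers are counted from the reactant at its lowest located minimum; unless something else is named they are given in electronic energy, in the gas phase, at ωB97M-V/def2-TZVP//B3LYP-D3(BJ)/def2-SVP. On that convention, the step has a barrier of 9.3 kcal/mol in electronic energy above the reactant at its lowest located minimum at ωB97M-V/def2-TZVP//B3LYP-D3(BJ)/def2-SVP in the gas phase.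

Now walk through the kinds of energy with me. What happens with zero-point energy? You now read a barrier of 7.9 kcal/mol in electronic energy with zero-point energy above the reactant at its lowest located minimum at ωB97M-V/def2-TZVP//B3LYP-D3(BJ)/def2-SVP in the gas phase. And with enthalpy? The calculation places the saddle point at a barrier of 7.5 kcal/mol in enthalpy above the reactant at its lowest located minimum at ωB97M-V/def2-TZVP//B3LYP-D3(BJ)/def2-SVP in the gas phase. Free energy comes next, and the step shows a barrier of 8.5 kcal/mol in free energy (harmonic, 1 atm) above the reactant at its lowest located minimum at ωB97M-V/def2-TZVP//B3LYP-D3(BJ)/def2-SVP in the gas phase.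

What about the soft vibrations? The treatment after Grimme gives each vibration an entropy between that of a harmonic oscillator and that of a free rotor, nearer the rotor the softer the vibration, while zero-point energy and enthalpy stay harmonic. With this treatment, you find a barrier of 8.1 kcal/mol in free energy (low modes after Grimme, 1 atm) above the reactant at its lowest located minimum at ωB97M-V/def2-TZVP//B3LYP-D3(BJ)/def2-SVP in the gas phase.

Then comes the standard state. The harmonic treatment now gives a barrier of 8.5 kcal/mol in free energy (harmonic, 1 M) above the reactant at its lowest located minimum at ωB97M-V/def2-TZVP//B3LYP-D3(BJ)/def2-SVP in the gas phase. The treatment after Grimme gives a barrier of 8.1 kcal/mol in free energy (low modes after Grimme, 1 M) above the reactant at its lowest located minimum at ωB97M-V/def2-TZVP//B3LYP-D3(BJ)/def2-SVP in the gas phase.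

From where do you count? This step has one reactant, so no separated partners enter. The end of the path is a starting point of its own, and from there you meet a barrier of 9.3 kcal/mol in electronic energy above the minimum at the reactant end of the path at ωB97M-V/def2-TZVP//B3LYP-D3(BJ)/def2-SVP in the gas phase.

Where does the step lead? The path has a reaction energy of -64.9 kcal/mol in electronic energy between the minima at the two ends of the path at B3LYP-D3(BJ)/def2-SVP in the gas phase. The step has a reaction energy of -59.6 kcal/mol in electronic energy between the minima at the two ends of the path at ωB97M-V/def2-TZVP//B3LYP-D3(BJ)/def2-SVP in the gas phase.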